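`COC[C:7]1=[CH:6][CH:2]=[CH:3][C@H:9]1[SiH3:5]`

Study notes, silyl shift on a substituted ring. The silyl group sits on C9, which also carries one hydrogen, and the methoxymethyl group sits on C7, directly bonded to C9. Those are the groups at the reacting end of `COC[C:7]1=[CH:6][CH:2]=[CH:3][C@H:9]1[SiH3:5]`, plain form `COCC1=CC=C[C@H]1[SiH3]`. Si5 carries three hydrogens and its one bond to carbon goes to C9. The methoxymethyl group is joined to C7 through its methylene carbon, with the ether oxygen and a methyl beyond that. The ring has five carbons. C9 is its one saturated carbon and a stereocentre as drawn, and the diene runs C7, C6, C2, C3 around the rest of the ring. C6, C2 and C3 each carry one hydrogen, while C7 carries none. Neither end of the step has a formal charge.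

Now the step itself, written out as `COC[C:7]1=[CH:6][CH:2]=[CH:3][C@H:9]1[SiH3:5]>>COC[C:7]1=[CH:9][C@H:3]([SiH3:5])[CH:2]=[CH:6]1`. The Si5-C3 bond forms and the Si5-C9 bond breaks, so silicon moves to C3, the ring neighbour of C9 that is not C7. The ring bonds shift with it: C9-C7 rises to a double bond, C2-C6 rises to a double bond, C3-C2 drops to a single bond and C6-C7 drops to a single bond.

The product is `COC[C:7]1=[CH:9][C@H:3]([SiH3:5])[CH:2]=[CH:6]1`, an isomer of the reactant with the same kind of ring. C3 is now the saturated carbon and a stereocentre as drawn, holding the silyl group and one hydrogen. C9 keeps its hydrogen and is now part of the diene, which runs C9, C7, C6, C2. The methoxymethyl group is still on C7, and C9 now stands between C7 and the silyl-bearing carbon. No bond inside the methoxymethyl group changes, and no hydrogen changes its carbon.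

This reaction's class has a card, which rests on 43 reactions of our own computing; each is, as drawn, a [1,5]-sigmatropic shift of a silyl group around a cyclopentadiene ring, and has a path that joins its two ends; all of them are computed here along the path that moves the silyl group from the saturated ring carbon to the neighbouring ring carbon on the side away from the ring's other group, and start from a 5-(dimethylsilyl)cyclopentadiene with a group at position 1, a 5-silylcyclopentadiene with a group at position 1 or a 5-(trimethylsilyl)cyclopentadiene with a group at position 1. At ωB97M-V/def2-TZVP//B3LYP-D3(BJ)/def2-SVP in the gas phase, all energies are electronic; a barrier counts from the minimum at the reactant end of the path. The card's barriers have a median of 12.8 kcal/mol; eight of ten lie between 12.3 kcal/mol and 14.3 kcal/mol. The card's test on itself: each member is left out in turn and given the median of the others; the mean absolute error is 0.7 kcal/mol, and 91% of the estimates lie within two kcal/mol. The card's estimate for this reaction, made without it, comes to 12.8 kcal/mol. Its calculated barrier is 13.5 kcal/mol. That lies inside the span of the card's middle eight tenths. The estimate is 0.7 kcal/mol too low; this miss is about as large as the card's mean error, 0.7 kcal/mol. At the saddle point, Si5-C3 measures 2.14 Å to 2.20 Å in eight of ten of the card's reactions, 2.15 Å by the card's estimate and 2.14 Å in the calculation; Si5-C9 measures 2.14 Å to 2.19 Å in eight of ten of the card's reactions, 2.16 Å by the card's estimate and 2.16 Å in the calculation. By how far its bonds have changed, this is a central transition state.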